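Which bonds change when this beta-lactam comes apart, and what can I carry from its barrier to a next step of its kind?

Start with the groups on the reacting atoms, as drawn in `C[N:2]1[C:3](=O)[CH2:8][C@H:4]1c1cccc(F)c1>>C[N:2]=[C:3]=O.Fc1cccc([CH:4]=[CH2:8])c1`. The step drawn here, read from left to right, is a [2+2] cycloreversion of a beta-lactam to an alkene and an isocyanate. The reactant is a four-membered ring of N2, C3, C8 and C4. N2 is the amide nitrogen and carries a methyl group. C3 is the carbonyl carbon, with its oxygen joined by a double bond. C8 is a methylene group lying between C3 and C4. C4 bears one hydrogen and a phenyl ring with fluorine at the meta position, and it is the one stereocentre drawn. Two ring bonds break, C8-C3 and C4-N2, and these two share no atom. In methyl isocyanate, N2-C3 rises to a double bond, and C3 now bears two double bonds, one to N2 and one to oxygen. In the styrene, C8-C4 rises to a double bond, with C8 now a methylene end and C4 an alkene carbon bearing the fluorophenyl ring.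

Gas phase, electronic energies, barriers from the reactant at its lowest located minimum; the geometries come from B3LYP-D3(BJ)/def2-SVP. This step's barrier reads 49.2 kcal/mol at B3LYP/def2-SVP and 49.3 kcal/mol at B3LYP-D3(BJ)/def2-SVP, a move by +0.1 kcal/mol. Among the 43 steps of its class computed alike the median move is 0.0 kcal/mol; between -0.4 kcal/mol and +0.3 kcal/mol lie eight of ten: this step lies inside that span. In the median the class hardly moves, by 0.0 kcal/mol: what matters is the allowance; what carries over to a next step computed alike is the barrier at B3LYP/def2-SVP plus the class's median, with an allowance of 0.4 kcal/mol, as an estimate of the barrier at B3LYP-D3(BJ)/def2-SVP: of the steps counted, eight of ten or more bear that out. With nothing added this step's barriers at B3LYP/def2-SVP and at B3LYP-D3(BJ)/def2-SVP lie 0.1 kcal/mol apart; once the median is added the distance is 0.1 kcal/mol (the sum: 49.2 kcal/mol): within the allowance. This step is itself among the 43 steps counted.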